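Let us begin with what the forecaster could see, and what not. It had the structures, the bonds that change, the level and the medium in front of it. Hidden from it was every number of the calculation. Look at the reaction as it was drawn: `CC[N+:5](=[CH2:3])[O-:8].CCC(=O)/[CH:4]=[CH:7]/C>>CCC(=O)[C@H:4]1[CH2:3][N:5](CC)[O:8][C@@H:7]1C`.

As drawn, from left to right, this step is a 1,3-dipolar cycloaddition of a nitrone to an alkene.

Partner A is `[CH2:3]=[N+:5]([O-:8])CC`, which bears C3, N5 and O8, and partner B is `C/[CH:7]=[CH:4]/C(=O)CC`, which bears C4 and C7. What can you read off the drawing? C3 is the methylene end of partner A. N5 carries the ethyl group and is bonded to both C3 and O8, and the drawing has it double-bonded to C3. In partner B, C4 bears the propanoyl group and C7 bears a methyl group, with a double bond between them. What must happen? C3-C4 forms and O8-C7 forms, and a five-membered ring closes through C3, C4, C7, O8 and N5. In the same step C3-N5 drops to a single bond, and C4-C7 drops to a single bond. This case takes the endo transition state, with the ketone's carbonyl group s-cis to the C4-C7 double bond.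

Now put yourself in the forecaster's seat. How high should the barrier be? The forecaster judged the double bond of partner B to be only moderately activated, with a methyl group on its far end. The forecaster reasoned that the conjugation of the ketone would be partly lost in the product (mistakenly, as it is lost entirely), and it guessed a figure for the barrier from these two points.

What about the forming bonds? The forecaster mistakenly reasoned that orbital overlap would be largest between C3 and C4, though the nitrone's HOMO is largest on O8 and the enone's LUMO on C7, and it expected C3-C4 to be the shorter of the two. The forecaster thought that O8-C7 would lag at the methyl-bearing C7, which it wrongly took to have the lower orbital coefficient, though this β carbon has the larger one in the LUMO. And the look of the transition state? The forecaster reasoned that both forming bonds would still be long relative to the final bonds and that the reaction would release energy, and it concluded that the transition state would be early.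

Now you can open the calculation. Unless something else is named, an energy here is an electronic energy at ωB97M-V/def2-TZVP on geometries from B3LYP-D3(BJ)/def2-SVP in the gas phase and a barrier is counted from the separated molecules. Between the two ends of the reaction lies a -33.1 kcal/mol reaction energy between the separate, relaxed molecules of the two sides, in electronic energy at ωB97M-V/def2-TZVP//B3LYP-D3(BJ)/def2-SVP in the gas phase. How high is the climb on the way there? The calculation gives a barrier that comes to 5.0 kcal/mol above the separated molecules, in electronic energy at ωB97M-V/def2-TZVP//B3LYP-D3(BJ)/def2-SVP in the gas phase. The blind forecast of 14.0 kcal/mol for the barrier in electronic energy above the separated molecules at ωB97M-V/def2-TZVP//B3LYP-D3(BJ)/def2-SVP in the gas phase came out 9.0 kcal/mol too high.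

What do the two molecules pay to reach that point? The electronic distortion energy of partner B at B3LYP-D3(BJ)/def2-SVP in the gas phase, 11.8 kcal/mol, is smaller than that of partner A, 15.5 kcal/mol. Set against these costs is an electronic interaction energy of -26.8 kcal/mol between the two distorted partners at the transition state at B3LYP-D3(BJ)/def2-SVP in the gas phase.

Next, the geometry. The path has a single stage. At its saddle point you meet C3-C4 measuring 2.24 Å at the transition state. The forecast of 2.20 Å for C3-C4 came out 0.04 Å too short, which counts as a hit. Move over to the other new bond, and the optimised structure has O8-C7 measuring 1.92 Å. The forecast of 2.40 Å for O8-C7 came out 0.48 Å too long. For scale, the ring of the product has C3-C4 measuring 1.55 Å at the product end of the path and O8-C7 measuring 1.43 Å.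

Now the electrons. By bond order is meant the Wiberg bond order in the IAO basis, by charge the IAO charge, at B3LYP-D3(BJ)/def2-SVP. Does charge pass between the partners? Partner A has given up 0.08 e of charge at the transition state, and partner B has taken up 0.08 e of charge at the transition state.

How far have the bonds come? The two new ones show C3-C4 with a bond order of 0.34 at the transition state and O8-C7 with a bond order of 0.47. The three bonds already present in the reactants show C3-N5 with a bond order of 1.42, C4-C7 with a bond order of 1.35 and N5-O8 with a bond order of 1.17. Expressed as progress, C3-C4 has made 34% of its change in bond order, and O8-C7 has made 48% of its change in bond order. On average the two forming bonds stand at 41% of their change in bond order. The blind forecast that the transition state would be early does not hold: this is a central transition state.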